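How much does the barrier of this step depend on the calculation behind it, and which bonds change in the step at all?

Begin with the drawing, and with what stands on each reacting atom: `[CH:3]#[N+:1][NH-:4].C1CC1[C:6]#[CH:9]>>C1CC1[c:6]1[cH:3][n:1][nH:4][cH:9]1`.

As drawn, from left to right, this step is a 1,3-dipolar cycloaddition of a nitrile imine to an alkyne.

The left molecule, `[CH:3]#[N+:1][NH-:4]`, is a chain of three heavy atoms: C3, N1 and N4. C3 carries one hydrogen and is joined to N1 by a triple bond. N1 bears the formal positive charge and has no substituent of its own. N4 bears the formal negative charge and one hydrogen.

The right molecule, `C1CC1[C:6]#[CH:9]`, is a terminal alkyne, with its triple bond between C6 and C9. C6 carries a cyclopropyl group, a saturated ring of three carbons, and C9 carries one hydrogen. The cyclopropyl group is the one substituent other than hydrogen on any reacting atom, and its ring is drawn intact on both sides of the arrow.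

Two bonds form between the molecules. C3-C6 joins the carbon end of the left molecule to the substituted alkyne carbon, and N4-C9 joins its nitrogen end to the terminal alkyne carbon. C3-N1 and C6-C9 are drawn as triple bonds in the reactants and as ring bonds in the product, and N1 stays bonded to N4.

The product, `C1CC1[c:6]1[cH:3][n:1][nH:4][cH:9]1`, is a pyrazole, its ring closed by the two new bonds and free of formal charges as drawn: C3, C9 and N4 each bear a hydrogen, C6 bears the cyclopropyl group, and N1 bears none.

Geometries from B3LYP-D3(BJ)/def2-SVP; on them electronic energies in the gas phase, barriers from the separated molecules.

The barrier of this step: 12.3 kcal/mol at M06-2X/def2-TZVP; 10.7 kcal/mol at ωB97M-V/def2-TZVP; the move, -1.6 kcal/mol.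

Among the 103 steps of its class computed alike the median move is -1.5 kcal/mol; between -2.1 kcal/mol and -1.1 kcal/mol lie eight of ten: this step lies inside that span.

Add the class's median to a barrier at M06-2X/def2-TZVP: in eight of ten or more of these steps the sum lay within 0.6 kcal/mol of the barrier at ωB97M-V/def2-TZVP; on a next step of the class allow for as much.

Tried on this step: 10.8 kcal/mol expected, 10.7 kcal/mol found at ωB97M-V/def2-TZVP: off by 0.1 kcal/mol, inside the allowance.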